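I read the groups off the drawing: `Cl[c:4]1o[cH:5][cH:6][cH:1]1.COC(OC)[CH:2]=[O:8]>>COC(OC)[C@H:2]1[C@@H:5]2O[C@@:4](Cl)([CH:1]=[CH:6]2)[O:8]1`. Chlorine sits on C4 of the five-membered ring. The ring oxygen joins C4 to C5, and C5 carries a hydrogen. C1 and C6 complete the ring. In the other molecule, C2 is the carbonyl carbon, doubly bonded to O8. The dimethoxymethyl group stands directly on C2.

Now the product. C4 holds chlorine and two oxygens, the ring oxygen and O8. C5 is joined to C2, and C2 keeps its dimethoxymethyl group. I commit to the bond changes. C5-C2 forms. C4-O8 forms. C2-O8 drops to a single bond. C5-C6 and C1-C4 each drop to a single bond. C6-C1 rises to a double bond.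

As drawn, from left to right, this step is a hetero-Diels-Alder reaction of a diene with a heterodienophile.

What would one expect from these structures alone? The forecaster reasoned that the furan ring must be disrupted and that the carbonyl pi bond is strong. The forecaster thought the neighbouring acetal would make the aldehyde more reactive. It still expected a demanding climb. The forecaster reasoned that the new sigma bonds would outweigh what the ring and the carbonyl give up. It expected the step to run modestly downhill.

I need an energy now. The setting, unless another is named: electronic energy, ωB97M-V/def2-TZVP//B3LYP-D3(BJ)/def2-SVP, the gas phase, with a barrier measured from the separated molecules.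

How high is the saddle point? The calculation gives a barrier that comes to 19.6 kcal/mol in electronic energy above the separated molecules at ωB97M-V/def2-TZVP//B3LYP-D3(BJ)/def2-SVP in the gas phase. The blind forecast of 27.0 kcal/mol for the barrier in electronic energy above the separated molecules at ωB97M-V/def2-TZVP//B3LYP-D3(BJ)/def2-SVP in the gas phase came out 7.4 kcal/mol too high.

I turn to the method. Level after level on the same structures (the saddle point and the minima on both sides, from B3LYP-D3(BJ)/def2-SVP), the barrier in electronic energy above the separated molecules in the gas phase reads 18.0 kcal/mol at B3LYP-D3(BJ)/def2-SVP, 21.5 kcal/mol at B3LYP-D3(BJ)/def2-TZVP, 19.8 kcal/mol at M06-2X/6-311+G(d,p), 18.1 kcal/mol at M06-2X/6-31G(d) and 19.6 kcal/mol at ωB97M-V/def2-TZVP.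

I take the shifts one at a time. Going from B3LYP-D3(BJ)/def2-SVP to B3LYP-D3(BJ)/def2-TZVP//B3LYP-D3(BJ)/def2-SVP, in electronic energy in the gas phase, raises the barrier, counted from the separated molecules, by 3.5 kcal/mol. Then, going from B3LYP-D3(BJ)/def2-SVP to M06-2X/6-311+G(d,p)//B3LYP-D3(BJ)/def2-SVP, in electronic energy in the gas phase, raises the barrier, counted from the separated molecules, by 1.8 kcal/mol. Next, going from B3LYP-D3(BJ)/def2-SVP to M06-2X/6-31G(d)//B3LYP-D3(BJ)/def2-SVP, in electronic energy in the gas phase, moves the barrier, counted from the separated molecules, by 0.1 kcal/mol: the two values count as about the same.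

I put a medium around the molecules. The barrier, counted from the separated molecules, moves by 0.6 kcal/mol on the way from the gas phase into a conductor-like polarizable continuum model of acetonitrile, at B3LYP-D3(BJ)/def2-SVP, in electronic energy: the two values count as about the same. Then, the barrier, counted from the separated molecules, moves by 0.8 kcal/mol on the way from the gas phase into the SMD (solvation model based on density) continuum model of acetonitrile, at B3LYP-D3(BJ)/def2-SVP, in electronic energy: the two values count as about the same. Next, the barrier, counted from the separated molecules, moves by 0.3 kcal/mol on the way from the gas phase into a conductor-like polarizable continuum model of toluene, at B3LYP-D3(BJ)/def2-SVP, in electronic energy: the two values count as about the same. Finally, the barrier, counted from the separated molecules, moves by 0.3 kcal/mol on the way from the gas phase into the SMD (solvation model based on density) continuum model of toluene, at B3LYP-D3(BJ)/def2-SVP, in electronic energy: the two values count as about the same.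

Where does the step lead? I note a 5.3 kcal/mol reaction energy in electronic energy between the minima at the two ends of the path at B3LYP-D3(BJ)/def2-SVP in the gas phase. I also note a -1.1 kcal/mol reaction energy in electronic energy between the minima at the two ends of the path at ωB97M-V/def2-TZVP//B3LYP-D3(BJ)/def2-SVP in the gas phase. I end on a -4.7 kcal/mol reaction energy in electronic energy between the separate, relaxed molecules of the two sides at ωB97M-V/def2-TZVP//B3LYP-D3(BJ)/def2-SVP in the gas phase. The blind forecast of -6.0 kcal/mol for the reaction energy in electronic energy between the separate, relaxed molecules of the two sides at ωB97M-V/def2-TZVP//B3LYP-D3(BJ)/def2-SVP in the gas phase came out 1.3 kcal/mol too low, which counts as a hit.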